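Take this step: `CC(=O)CC[C@@H]1[C@H]2CC[C:1](=[O:6])[C@@H](C(C)C)[C@@H]12.[FeH2:5]<-1<-2(<-[C-]#[O+])<-[P:4](CC[NH:7]2CC[P]1(C)C)(C)C>>CC(=O)CC[C@@H]1[C@H]2CC[C@@H:1]([O-:6])[C@@H](C(C)C)[C@@H]12.[FeH+:5]<-1<-2(<-[NH:7](CC[P:4]2(C)C)CC[P]1(C)C)<-[C-]#[O+]`. How high is its barrier, you ask? What happens here is the shift of a hydride from a pincer complex of iron to a carbonyl group, as far as the ion pair. Begin at the acetyl end of the organic molecule: two methylene carbons lead to a three-membered ring, which is fused to a six-membered ring holding an isopropyl group and the ketone carbon C1 with its oxygen O6. At the start the two molecules make up one complex. Now walk through the second molecule from the hydrogen H7 to N7, and from N7 to Fe5, which also holds the hydrides H5a and H5b. The ligands on Fe5 at the start include carbon monoxide and an amine pincer with two dimethylphosphino arms. Arrows in the drawing mark ligands that give both electrons of the bond. A neural network potential named OrbMol v2 provided the coordinates and energies. As the drawing has it, C1-H5b forms, and Fe5-H5b breaks.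

The forecaster was given the structures, the type of step, the method and a remark on the start, but no number. The forecaster read the iron as a strongly hydridic donor: H5b probably sat opposite H5a, which powerfully weakened its bond, the phosphine arms and the amine added electron density, and only the carbon monoxide withdrew any, so H5b ought to leave fairly easily. It pictured H7 hydrogen-bonding to O6 as the carbonyl approached, organising the start and stabilising the developing alkoxide, with no need for the ketone to attach to iron. The acceptor looked less favourable, as the isopropyl group beside C1 shielded the ring ketone, although the small dimethylphosphino arms added little crowding, and the forecaster settled on a moderate barrier. Charge separation in the gas phase was costly, it reasoned, but the ions stayed in contact, with the open site on the cationic iron stabilised by H5a and with O6 held by H7 and by electrostatic attraction, leaving the step mildly uphill. The step being uphill, it judged the saddle point somewhat late, with the bond from iron to H5b stretched and the new bond from C1 to H5b still well above its final length.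

OrbMol v2 aims to copy ωB97M-V/def2-TZVPD, and a small network trained at that level on like steps corrected its electronic energies. The complex was taken as a singlet throughout. Gas-phase electronic energy is meant, counted from the starting minimum. In answer, the step carries a barrier of 9.0 kcal/mol. The barrier counts from one arrangement and conformer of the partners, and a lower one is not ruled out. On the barrier the forecaster said 13.0 kcal/mol, which is 4.0 kcal/mol too high. Counted from the start, the final form is 7.4 kcal/mol higher. On the end minus the start the forecaster gave 7.0 kcal/mol, which is 0.4 kcal/mol too low. The second minimum faces a barrier of 1.6 kcal/mol for the way back. One barrier of the step, forward or back, is near the error of the method.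

Turn next to the geometry. At the saddle point C1-H5b reads 1.61 Å. For C1-H5b in the transition structure the guess came to 1.52 Å, 0.09 Å too short. Fe5-H5b is 1.65 Å at the saddle. For Fe5-H5b in the transition state the forecast stood at 1.76 Å, 0.11 Å too long. O6···H7 measures 2.20 Å at the transition state, and at the transition state N7-H7 reads 1.02 Å. At the saddle point O6-C1 reads 1.25 Å. Fe5-N7 comes to 2.08 Å at the saddle, and Fe5-P4 reads 2.20 Å at the transition state. Fe5-H5a is 1.55 Å at the saddle. Bond lengths at the start and the end are left out, as too few were checked. The step ends at an ion pair, in which O6 is held by H7 on N7, and at the end H5b still bridges to Fe5, although the drawing gives no bond. Electronic energies contain no zero-point energy, while a hydrogen moves in this step. Just this step of the cycle was computed.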